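Which groups sit on the reacting atoms? The starting molecule is the acyl azide `COc1ccc(-c2ccc[c:4]([C:3](=O)[N:7]=[N+:9]=[N-:2])c2)cc1`. C3 is a carbonyl carbon: it bears a doubly bonded oxygen and is joined to C4 on one side and to N7 on the other. N7 opens the azide group, a chain of three nitrogens in which N7 is bonded to N9 and N9 to the terminal N2. As drawn, N9 carries a positive formal charge and N2 a negative one.

What stands around C4? C4 is a carbon of a benzene ring, and the two ring carbons beside it each bear a hydrogen. One of the two ring carbons meta to C4 bears a second benzene ring. That second ring carries a methoxy group para to the bond between the two rings. The only substituent on C4 itself, apart from its ring neighbours, is C3.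

Where does the step lead? The reaction as drawn is `COc1ccc(-c2ccc[c:4]([C:3](=O)[N:7]=[N+:9]=[N-:2])c2)cc1>>COc1ccc(-c2ccc[c:4]([N:7]=[C:3]=O)c2)cc1.[N:9]#[N:2]`. The step drawn here, read from left to right, is a Curtius rearrangement.

Which bonds are made and which are lost? Two bonds break and one forms. C4-C3 breaks, and C3 gives up the ring. C4-N7 forms, and this new bond places the same ring on N7. N7-N9 breaks, and the azide chain comes apart between its first two nitrogens.

What becomes of the atoms left behind? C3-N7 rises to a double bond. C3 keeps its oxygen, and it now has two double bonds, one to N7 and one to that oxygen. The organic product is the isocyanate `COc1ccc(-c2cccc(N=C=O)c2)cc1`. N9-N2 rises to a triple bond. These two atoms leave as dinitrogen, `N#N`.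

What stays as it was? The methoxy group, the second ring and the bond between the two rings stand unchanged on both sides of the arrow. The formal charges of the azide group are gone from the products as drawn.

Counted from the minimum at the reactant end of the path, the energies are electronic, at B3LYP-D3(BJ)/def2-SVP in the gas phase; how far a bond has come is measured by the share made of its change in Wiberg bond order from end to end of the path. 40.9 kcal/mol is the barrier, -46.4 kcal/mol the reaction energy. The saddle point in numbers: C4-N7 2.12 Å (bond order 0.18), C4-C3 1.56 Å (bond order 0.80) and N7-N9 1.76 Å (bond order 0.52).

There the three forming and breaking bonds have come 34% of their way on the mean; in its class, 165 steps computed alike, the median is 35% and eight of ten lie between 33% and 36%: this step lies at the lower edge of that span, within a point of its end. These steps split at their median reaction energy, -47.7 kcal/mol: the more downhill half has its saddle points at a median of 35%, the other half at 35%: within a point of each other: in this class the two halves do not part; this step is of the less downhill half. Beside two other classes computed alike, from the most downhill on, each with its median reaction energy and the median of how far the bonds have come at its saddle points: this step's own class, 165 steps: -47.7 kcal/mol, 35%; 53 steps of the kind a [2+2] cycloaddition of a ketene with an alkene to a cyclobutanone: -28.4 kcal/mol, 41%; 44 steps of the kind a loss of carbon dioxide from a 1,3,4-oxathiazol-2-one to a nitrile sulfide: +8.6 kcal/mol, 62%. On a next step of this step's class allow for 2 points to either side of the class's median: eight of ten or more of its steps lie within that. With the geometries unchanged, a better level, ωB97M-V/def2-TZVP, gives this step a barrier of 31.7 kcal/mol and a reaction energy of -54.3 kcal/mol. At ωB97M-V/def2-TZVP the median reaction energy for this step's class would be about -56 kcal/mol in place of -47.7 kcal/mol. At ωB97M-V/def2-TZVP the median reaction energy for the loss of carbon dioxide from a 1,3,4-oxathiazol-2-one to a nitrile sulfide would be about +18 kcal/mol in place of +8.6 kcal/mol.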